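Two new bonds have to be made in `C/[N:4]=[N+:2](\C)[N-:7]c1cc(F)cc(F)c1.Cl[C:3]#[CH:5]>>C[N:4]1[N:2](C)[N:7](c2cc(F)cc(F)c2)[CH:5]=[C:3]1Cl`: N4-C3 and N7-C5. No drawn bond breaks outright. N4-N2 drops to a single bond, and C3-C5, a triple bond on the left, stands as a double bond on the right. The left-hand molecule holds the chain N4-N2-N7, three nitrogens in a row. N4 and N2 each carry a methyl group, and N4 is drawn doubly bonded to N2. N2 bears the formal positive charge; N7 bears the formal negative charge and the difluorophenyl ring. In the alkyne, C3 bears the chlorine and C5 the hydrogen. Each end of the nitrogen chain takes one carbon: N4 goes to the chlorine-bearing C3, and N7 to the hydrogen-bearing C5. The product carries a five-membered ring. Read around the ring, N4 is joined to N2, N2 to N7, N7 to C5, C5 to C3 and C3 back to N4, and all three nitrogens are drawn neutral there. The methyl groups, the chlorine and the difluorophenyl ring stay on the atoms that carry them on both sides of the reaction. The step drawn here, read from left to right, is a 1,3-dipolar cycloaddition of an azimine to an alkyne.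

Following the path takes two conventions. The level is B3LYP-D3(BJ)/def2-SVP in the gas phase and the energies are given in electronic energy, unless something else is named; a barrier is counted from the complex of the two partners. The bond orders are of Wiberg's kind, in the IAO basis.

Where does the transition state lie? The transition state comes at 38% of the stretch of the path in which the bonds change. The atoms to look at there are N4 and C3, and N7 and C5. 38% into the stretch of the path in which the bonds change, the electronic energy at B3LYP-D3(BJ)/def2-SVP in the gas phase stands at 17.9 kcal/mol above the complex of the two partners; N4-C3 is 2.10 Å long (bond order 0.35), N7-C5 is 2.23 Å long (0.29). How high is the barrier? The calculation gives a barrier in electronic energy above the complex of the two partners at B3LYP-D3(BJ)/def2-SVP in the gas phase that comes to 17.9 kcal/mol. Beside it stands a barrier in electronic energy above the complex of the two partners at ωB97M-V/def2-TZVP//B3LYP-D3(BJ)/def2-SVP in the gas phase that comes to 19.9 kcal/mol. How far have the bond changes come at the transition state? Judged by how far the bond changes have come at the transition state, 30% on average (under 40% early, over 60% late), the transition state is early; the per cent of the stretch says where it lies on the way, which is another measure. The path has a single stage.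

Then the look goes to N4 and C3, and to N7 and C5, the pairs that close the ring. 96% into the stretch of the path in which the bonds change, the electronic energy at B3LYP-D3(BJ)/def2-SVP in the gas phase stands at 33.4 kcal/mol below the complex of the two partners; N4-C3 is 1.45 Å long (bond order 1.06), N7-C5 is 1.59 Å long (0.91). At 96% of that stretch the path is not yet at its end: the energy there lies 15.2 kcal/mol above the minimum at the product end of the path. The step carries a reaction energy in electronic energy between the minima at the two ends of the path at B3LYP-D3(BJ)/def2-SVP in the gas phase that comes to -48.6 kcal/mol.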